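Bonds to make and unmake in `[Cl:9][C:4][Cl:1].Cc1ccc(C(C)(C)[C:2]#[CH:8])cc1>>Cc1ccc(C(C)(C)[C:2]2=[CH:8][C@:4]2([Cl:9])[Cl:1])cc1`: C4-C8 and C4-C2 are the new ones, and C8-C2 is drawn triple on the left and double on the right. As drawn, from left to right, this step is an addition of a singlet carbene to an alkyne (a cyclopropene forms). The carbene is `[Cl:9][C:4][Cl:1]`: a lone carbon, C4, with two bonds, one to Cl9 and one to Cl1. It has no hydrogen, no other carbon and no formal charge. Those two chlorines are the only substituents at C4, and both stay on it in the product. The alkyne is `[CH:8]#[C:2]C(C)(C)c1ccc(C)cc1`, with its triple bond between C8 and C2. C8 is the terminal carbon and bears one hydrogen. C2 bears no hydrogen; its one substituent is a quaternary carbon that also holds two methyl groups and a benzene ring. That ring carries a methyl group para to the quaternary carbon. So the two alkyne carbons differ as drawn: one end has a hydrogen, the other a quaternary carbon. The quaternary carbon keeps its four bonds, and the benzene ring and all three methyl groups are the same on both sides of the arrow. No atom leaves and no hydrogen shifts; the carbene and the alkyne join one to one. New in `Cc1ccc(C(C)(C)[C:2]2=[CH:8][C:4]2([Cl:9])[Cl:1])cc1` is a three-membered ring of C2, C8 and C4, with the double bond C8-C2 inside it; C4 now bears two ring bonds and both chlorines, C8 its hydrogen, C2 the quaternary carbon. The geometries come from B3LYP-D3(BJ)/def2-SVP; the barriers, electronic energies in the gas phase, count from the complex of the two partners. The two molecules first bind to a complex that lies 5.1 kcal/mol below them at M06-2X/def2-TZVP; from the separated molecules the saddle point stands at 1.1 kcal/mol: the barriers here count from the complex, where the climb starts. The barrier of this step: 6.2 kcal/mol at M06-2X/def2-TZVP; 6.8 kcal/mol at ωB97M-V/def2-TZVP; the move, +0.6 kcal/mol. Its class, 111 steps computed alike, has a median of +0.9 kcal/mol for that change, with eight of ten from +0.4 kcal/mol to +1.6 kcal/mol: this step lies inside that span. The barrier at M06-2X/def2-TZVP with the class's median added came within 0.7 kcal/mol of the barrier at ωB97M-V/def2-TZVP in eight of ten or more of these steps: allow for as much on a next step of the class. This step's own sum, 7.1 kcal/mol, misses its barrier at ωB97M-V/def2-TZVP by 0.3 kcal/mol: within the allowance; with nothing added the two barriers lie 0.6 kcal/mol apart; this step is itself among the 111 steps counted.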